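`[CH2:7]=[N+:2]=[N-:8].C/[N:1]=[CH:5]/CC(F)(F)F`

The bonds to be made and broken between C7, N2, N8, C5 and N1 can be read straight off the drawn reaction: `[CH2:7]=[N+:2]=[N-:8].C/[N:1]=[CH:5]/CC(F)(F)F>>C[N:1]1[N:8]=[N:2][CH2:7][C@@H:5]1CC(F)(F)F`. The step drawn here, read from left to right, is a 1,3-dipolar cycloaddition of a diazo compound to an imine.

The left-hand partner, `[CH2:7]=[N+:2]=[N-:8]`, is diazomethane itself. C7 is its carbon end, a methylene carrying two hydrogens, and it is double-bonded to N2. N2 is the central nitrogen with the formal plus charge, and N8 is the terminal nitrogen with the formal minus charge. The other partner, `C/[N:1]=[CH:5]/CC(F)(F)F`, is an imine. Its nitrogen, N1, carries a methyl group. Its carbon, C5, carries one hydrogen and a side chain of two carbons: a methylene with a trifluoromethyl group on its end.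

Two new bonds are needed. C7-C5 forms, joining the carbon end of the diazo compound to the imine carbon. N8-N1 forms, joining the terminal nitrogen to the imine nitrogen. C7-N2 drops to a single bond, and C5-N1 drops to a single bond. No bond is lost outright, and every atom of both partners ends up in the product. The drawing shows a double bond between N2 and N8 on both sides of the arrow, while the formal charges on those two atoms are gone from the product.

At the saddle point the reacting atoms form a ring of five atoms.

The product is a neutral triazoline, with a new five-membered ring of three nitrogens in a row and two carbons. N1 now bears its methyl group and two ring bonds, and C5 is a stereocentre carrying its hydrogen and the side chain.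

Geometries from B3LYP-D3(BJ)/def2-SVP; on them electronic energies in the gas phase, barriers from the separated molecules. From B3LYP/def2-SVP to B3LYP-D3(BJ)/def2-SVP this step's barrier goes from 22.9 kcal/mol to 16.5 kcal/mol: by -6.4 kcal/mol. Eight of ten of the 54 steps of its class computed alike show a move between -10.2 kcal/mol and -6.6 kcal/mol, with a median of -8.5 kcal/mol: this step lies over the upper end of that span. In eight of ten or more of these steps the class's median, added to the barrier at B3LYP/def2-SVP, gave the barrier at B3LYP-D3(BJ)/def2-SVP to within 1.9 kcal/mol: on a next step of the class computed alike allow for that much. This step's own sum, 14.4 kcal/mol, misses its barrier at B3LYP-D3(BJ)/def2-SVP by 2.1 kcal/mol: more than the allowance; taken as it is, the barrier at B3LYP/def2-SVP misses that at B3LYP-D3(BJ)/def2-SVP by 6.4 kcal/mol; this step is itself among the 54 steps counted.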